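`N#CC[C@H:5]1[CH2:8][O:7][C:4]1=O`

C5-C8, O7-C4, C5-C4 and C8-O7 are the bonds to watch in this reaction: `N#CC[C@H:5]1[CH2:8][O:7][C:4]1=O>>N#CC[CH:5]=[C:4]=O.[CH2:8]=[O:7]`. As drawn, from left to right, this step is a [2+2] cycloreversion of a beta-lactone to a ketene and a carbonyl compound.

On the left stands `N#CC[C@H:5]1[CH2:8][O:7][C:4]1=O`, a single molecule with a four-membered ring. Going round that ring, C4 is the carbonyl carbon, joined to the ring oxygen O7 and to C5; O7 is joined to the methylene carbon C8; and C8 is joined back to C5. C5 is the one ring carbon with a carbon substituent: it carries a hydrogen and a methylene group that ends in a cyano group, and it is the stereocentre of the molecule as drawn. C8 carries two hydrogens and nothing else. C4 bears its carbonyl oxygen, which has no label and stays on C4 through the step. The cyano group stands one carbon away from C5, and none of its bonds is among those that change.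

On the right stand two molecules, `N#CC[CH:5]=[C:4]=O` and `C=O`. The first is the ketene, with the side chain still on C5, and the second is formaldehyde.

Now the bookkeeping, as a chemist does it with a pencil. C5-C8 breaks, which takes the methylene carbon away from the carbon that bears the side chain. O7-C4 breaks, which takes the ring oxygen away from the carbonyl carbon. C5-C4 rises to a double bond, and C4 ends up with two double bonds, one to C5 and one to its carbonyl oxygen. C8-O7 rises to a double bond, and that pair of atoms leaves as formaldehyde. The two bonds that break lie opposite each other in the ring, and so do the two that gain order. One molecule goes in, two come out, and neither product has a ring. C5 is no stereocentre in the ketene, where it carries just the hydrogen and the side chain.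

How far have the two breaking bonds come at the top of the climb, and where does this step stand among its kind?

At B3LYP-D3(BJ)/def2-SVP in the gas phase: electronic energies, counted from the minimum at the reactant end of the path; a bond's progress is the share made of its change in Wiberg bond order between the path's two ends. 59.9 kcal/mol is the barrier, +29.6 kcal/mol the reaction energy. The saddle point has C5-C8 at 2.18 Å (bond order 0.38) and O7-C4 at 1.91 Å (bond order 0.35). 65%: so far, on the mean, the two breaking bonds have come at the saddle point; over 143 steps of the class, computed alike, the median is 62%, and the middle eight tenths run from 55% to 68%: this step lies inside that span. Of these steps the half with a reaction energy of +25.4 kcal/mol or under has its saddle points at a median of 57%, the other half at 65%: in this class the bonds have come less far at the saddle points of the less uphill steps; this step is of the more uphill half. Three classes, computed alike and ordered by their median reaction energies, each with that median and, behind it, the median of how far the bonds have come at its saddle points: a diimide reduction of an alkyne, 67 steps: -89.5 kcal/mol, 15%; a [3,3]-sigmatropic rearrangement of an allylic cyanate or thiocyanate to an isocyanate or isothiocyanate, 162 steps: -29.8 kcal/mol, 38%; this step's class, 143 steps: +25.4 kcal/mol, 62%. In this step's class the bonds have come within 7 points of the class's median in eight of ten or more of the steps: so much to allow for on a next step of the class; less far the less uphill that next step is.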